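`CC1=CC[CH2:7][C@H:3]1[OH:4]`

On C3 of this ring sits a hydroxyl group, O4 with its hydrogen H4, and the two ring neighbours of C3 are the methylene carbon C7 and an alkene carbon that carries a methyl group: `CC1=CC[CH2:7][C@H:3]1[OH:4]>>C/C(=C/C[CH3:7])[CH:3]=[O:4]`. The steps of its class are taken from two public data sets and computed anew: those in which the same pattern of bonds between the same elements forms, breaks and changes in order.

The reactant is a cyclopentene, a ring of five carbons, and a secondary alcohol whose oxygen-bearing carbon stands right next to the alkene. C3 bears one hydrogen beside O4, and it is drawn as a stereocentre. C7 bears two hydrogens and is also bonded to a second ring methylene group, which leads on to the alkene carbon with one hydrogen. H4 is the only hydrogen on O4. The drawing shows one molecule alone, with no acid, base or other partner beside it, and the atoms of the reactant and the product are the same, so the two are isomers.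

In this one step, H4 passes from oxygen to carbon: the O4-H4 bond breaks and the new C7-H4 bond forms. The ring bond C7-C3 breaks in the same step, and C3-O4 rises to a double bond. At the saddle point the reacting atoms C3, O4, H4 and C7 form a ring of four atoms.

The product is an open-chain unsaturated aldehyde. The ring is gone, C3 is now the aldehyde carbon with its double bond to O4 and its one hydrogen, and C7 is a terminal methyl group with the former H4 as its third hydrogen. The carbon-carbon double bond and its methyl group are drawn in the same place on both sides.

Geometries from B3LYP-D3(BJ)/def2-SVP; on them electronic energies in the gas phase, barriers from the minimum at the reactant end of the path. 85.5 kcal/mol at M06-2X/def2-TZVP, 85.6 kcal/mol at ωB97M-V/def2-TZVP: this step's barrier moves by +0.1 kcal/mol between the two. In its class, 194 steps computed alike, the same change comes to -0.3 kcal/mol in the median and to between -1.2 kcal/mol and 0.0 kcal/mol in eight of ten: this step lies over the upper end of that span. A small median move, -0.3 kcal/mol: what counts on a next step of this class computed alike is the allowance, 0.9 kcal/mol around the barrier at M06-2X/def2-TZVP with the median added: it held in eight of ten or more of these steps. For this step the sum is 85.2 kcal/mol and the barrier at ωB97M-V/def2-TZVP 85.6 kcal/mol: 0.4 kcal/mol apart, within the allowance; the allowance is the longer of the span's two sides, so a step beyond the span's nearer end can still lie within the allowance; without the median added the miss is 0.1 kcal/mol; this step is one of the 194 steps counted.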